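Which bonds have to be made and broken in `Br[C:1]#[N+:6][O-:2].CN(C)C(=O)[C:5]#[N:3]>>CN(C)C(=O)[c:5]1[o:2][n:6][c:1](Br)[n:3]1`, and how high is the barrier?

As drawn, from left to right, this step is a 1,3-dipolar cycloaddition of a nitrile oxide to a nitrile.

Two bonds have to be made, C1-N3 and O2-C5, and each joins one molecule to the other. No bond has to be broken outright. Two triple bonds give up one bond each instead: C1-N6 drops to a double bond, and N3-C5 drops to a double bond. The remaining bond on the list, N6-O2, is drawn as a single bond on both sides of the arrow.

Now look at the two molecules. The bromine-bearing molecule is a nitrile oxide, a chain of three heavy atoms, C1, N6 and O2, with bromine on C1. N6 carries the formal positive charge and O2 the formal negative charge. C1 and O2 are the two ends of this chain, and these are the atoms that take up the new bonds. The other molecule is a nitrile, whose cyano group consists of C5 triple-bonded to N3. N3 is a terminal atom with nothing else on it. C5 carries the carbonyl carbon of a dimethylamide group, whose nitrogen bears two methyl groups. Each end of the chain meets one end of the cyano group: C1 meets N3, and O2 meets C5.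

What is new in the product is a five-membered ring of O2, N6, C1, N3 and C5, and the formal charges are gone. C1 now bears bromine between N6 and N3, and C5 bears the amide carbonyl between N3 and O2.

Electronic energies in the gas phase, barriers from the separated molecules; both levels on geometries from B3LYP-D3(BJ)/def2-SVP.

This step's barrier reads 7.1 kcal/mol at B3LYP-D3(BJ)/def2-SVP and 10.7 kcal/mol at ωB97M-V/def2-TZVP, a move by +3.6 kcal/mol.

The class's own record, 32 steps computed alike: a median move of +3.8 kcal/mol, eight of ten from +3.2 kcal/mol to +4.5 kcal/mol: this step lies inside that span.

A next step of this class computed alike: its barrier at B3LYP-D3(BJ)/def2-SVP plus the class's median, give or take 0.7 kcal/mol, is what to expect at ωB97M-V/def2-TZVP: it held in eight of ten or more of these steps.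

For this step the sum is 10.9 kcal/mol and the barrier at ωB97M-V/def2-TZVP 10.7 kcal/mol: 0.2 kcal/mol apart, within the allowance; with nothing added the two barriers lie 3.6 kcal/mol apart; this step is one of the 32 steps counted.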